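Bonds to track in `C[Si:8](C)(C1OCCO1)[CH2:9][C:6]#[N:1]>>C[Si:8](C)(C1OCCO1)[N:1]=[C:6]=[CH2:9]`: Si8-N1 forms and Si8-C9 breaks. The step drawn here, read from left to right, is a 1,3 shift of silicon from carbon to nitrogen in alpha-silyl nitriles. From the drawing: Si8 carries two methyl groups and a five-membered ring with two oxygens, and all three substituents stay on silicon from left to right. On the left, Si8 is joined to the methylene carbon C9, C9 is joined to C6, the carbon of the cyano group, and C6-N1 is drawn triple. On the right, silicon is bonded to N1, and the chain N1, C6, C9 is drawn with two double bonds and a methylene end. So C9-C6 rises to a double bond, and C6-N1 is drawn double. Silicon leaves one end of the three-atom chain and is bonded at the other.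

The saddle point and the minima on both sides were optimised at B3LYP-D3(BJ)/def2-SVP in the gas phase; every other level below is a single point on those structures. Open questions for these notes: how high is the saddle point above the reactant, what separates the two ends of the step, and how far does the barrier differ from level to level?

Unless something else is named, an energy here is an electronic energy at B3LYP-D3(BJ)/def2-SVP in the gas phase and a barrier is counted from the reactant at its lowest located minimum. Starting at the level of the optimisation, the calculation finds a barrier that comes to 53.9 kcal/mol above the reactant at its lowest located minimum, in electronic energy at B3LYP-D3(BJ)/def2-SVP in the gas phase. The two ends of the step come out with an 8.8 kcal/mol reaction energy between the reactant and the product, each at its lowest located minimum, in electronic energy at B3LYP-D3(BJ)/def2-SVP in the gas phase.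

Now the single points. Note to self: these numbers belong to this one saddle point, nothing wider. Next on my list is B3LYP/6-31G(d). The optimised structures give a barrier that comes to 54.0 kcal/mol above the reactant at its lowest located minimum, in electronic energy at B3LYP/6-31G(d)//B3LYP-D3(BJ)/def2-SVP in the gas phase. For the ends of the step, the computed value is a 9.4 kcal/mol reaction energy between the reactant and the product, each at its lowest located minimum, in electronic energy at B3LYP/6-31G(d)//B3LYP-D3(BJ)/def2-SVP in the gas phase. What is the shift against the level of the optimisation? In electronic energy in the gas phase, the change from B3LYP-D3(BJ)/def2-SVP to B3LYP/6-31G(d)//B3LYP-D3(BJ)/def2-SVP moves the barrier, counted from the reactant at its lowest located minimum, by 0.1 kcal/mol: the two values count as about the same.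

Then the remaining level, M06-2X/def2-TZVP. Its single points give a barrier that comes to 50.0 kcal/mol above the reactant at its lowest located minimum, in electronic energy at M06-2X/def2-TZVP//B3LYP-D3(BJ)/def2-SVP in the gas phase. The two ends of the step now stand at an 8.9 kcal/mol reaction energy between the reactant and the product, each at its lowest located minimum, in electronic energy at M06-2X/def2-TZVP//B3LYP-D3(BJ)/def2-SVP in the gas phase. And the shift for this one? In electronic energy in the gas phase, the change from B3LYP-D3(BJ)/def2-SVP to M06-2X/def2-TZVP//B3LYP-D3(BJ)/def2-SVP lowers the barrier, counted from the reactant at its lowest located minimum, by 3.9 kcal/mol.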